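`C/[N:4]=[C:2](\c1ccc(C#N)cc1)[O:7][c:5]1ccccc1>>C[N:4]([C:2](c1ccc(C#N)cc1)=[O:7])[c:5]1ccccc1`

`C/[N:4]=[C:2](\c1ccccn1)[O:7][c:5]1ccccc1>>C[N:4]([C:2](c1ccccn1)=[O:7])[c:5]1ccccc1`

The pair shown is made of two reactions of a single class: from left to right as drawn, a Chapman rearrangement each time.

The two reactions differ in one group, the ring bonded to C2: the 4-cyanophenyl member carries a six-membered ring of six carbon atoms with a cyano group on it, and the 2-pyridyl member carries a six-membered ring of five carbon atoms and one nitrogen atom. On the left-hand side of each reaction stands an imidate, with a methyl group on N4 and a phenyl ring on O7; C5 is the ring carbon of that phenyl ring bonded to O7. On the right-hand side stands a tertiary amide, with the methyl group and the phenyl ring both on N4. The changes are the same in both reactions. The right-hand side has the new bond C5-N4, which the left-hand side lacks, and the bond C5-O7 is lost. O7-C2 rises to a double bond, and C2-N4 drops to a single bond. On each side of each reaction, the changed group is bonded directly to C2, an atom whose bonds change. In the 4-cyanophenyl member, the cyano group stands further off, on the ring carbon para to the one bonded to C2. In the 2-pyridyl member, the ring nitrogen is adjacent to the ring carbon bonded to C2, two bonds from C2.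

Which member has the lower, that is the more negative, reaction energy is said only for differences above 1.0 kcal/mol; one definition serves both members: right-hand side less left-hand side, taken between the reactant and the product, each at its lowest located minimum; what is compared throughout is the electronic reaction energy at B3LYP-D3(BJ)/def2-SVP; the same structures, those optimised in the gas phase, are used in both media.

In the gas phase the 4-cyanophenyl member shows a reaction energy of -22.6 kcal/mol, the 2-pyridyl member one of -21.3 kcal/mol: a difference of 1.3 kcal/mol, and the 4-cyanophenyl member lies lower.

For the reaction energy in a conductor-like polarizable continuum model of toluene the calculation returns -23.1 kcal/mol for the 4-cyanophenyl member and -22.4 kcal/mol for the 2-pyridyl member: too close to call, the difference being 0.7 kcal/mol.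

Run the 2-pyridyl member's reaction forwards and the 4-cyanophenyl member's backwards, on paper: the energy of that exchange is the 2-pyridyl member's reaction energy less the 4-cyanophenyl member's.

The 4-cyanophenyl member's reaction energy shifts by -0.5 kcal/mol between the gas phase and the conductor-like model of toluene; the 2-pyridyl member's shifts by -1.1 kcal/mol: the difference goes from +1.3 kcal/mol to +0.7 kcal/mol, a change of 0.6 kcal/mol.

The count for this class covers 178 pairs built from 132 reactions: the median shift of a reaction energy is 0.7 kcal/mol in size, the median change of a difference 0.2 kcal/mol; eight in ten differences change by 0.5 kcal/mol or less; a lower member is named in the gas phase in 67 pairs; in the conductor-like model of toluene that member stays lower in 53, gives way in none, and the call is too close in 14; that count includes this pair.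

For a pair of the class that was not counted, the difference in the gas phase is kept as the estimate in the conductor-like model of toluene, with 0.5 kcal/mol either way covering eight cases out of ten; of the 67 ranked pairs the ranking survives in 53; for a single reaction energy the median shift is 0.7 kcal/mol, two times the difference's 0.2 kcal/mol or more; agreement between the two settings is counted; the accuracy of the continuum model is a separate matter.

The rule, applied to this pair, misses by 0.6 kcal/mol, outside the 0.5 kcal/mol allowed; the 4-cyanophenyl member lies lower in the gas phase, while in the conductor-like model of toluene no lower member can be named.

How often such an estimate holds was counted on some computed cases of the class; for further cases it may hold less often.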